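`c1ccc(-[c:7]2[cH:1][cH:6]o[cH:9]2)cc1.FC(F)C[CH:4]=[O:2]`

The phenyl group of the furan sits on C7, directly bonded to C9, and the difluoromethyl group of the aldehyde stands one methylene away from the carbonyl carbon C4, as the labelled reaction shows: `c1ccc(-[c:7]2[cH:1][cH:6]o[cH:9]2)cc1.FC(F)C[CH:4]=[O:2]>>FC(F)C[C@H:4]1[C@H:9]2O[C@H:6]([CH:1]=[C:7]2c2ccccc2)[O:2]1`. As drawn, from left to right, this step is a hetero-Diels-Alder reaction of a diene with a heterodienophile. C9 and C6 are the two ring carbons bonded to the furan oxygen, and that oxygen ends as a bridge between them. Two bonds form, C9-C4 and C6-O2. C7-C1 rises to a double bond, while C9-C7, C1-C6 and C4-O2 each drop to a single bond. On the exo path treated here, the reacting atoms form a ring of six atoms at the transition state.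

From these structures one would expect a demanding step. The furan should have to give up its aromatic stabilisation, and the strong carbonyl double bond should be costly to surrender. The forecaster reasoned that the difluoromethyl group would make C4 more electrophilic and that the phenyl group would help at C9, yet it judged the step demanding all the same. It reasoned that the two losses would nearly cancel the gain from the two new sigma bonds, which should leave the step only slightly downhill.

For the numbers, here the level is ωB97M-V/def2-TZVP//B3LYP-D3(BJ)/def2-SVP in the gas phase, energies are told in electronic energy and a barrier is measured from the separated molecules, save where something else is named. The calculation arrives at a 20.4 kcal/mol barrier at ωB97M-V/def2-TZVP//B3LYP-D3(BJ)/def2-SVP in the gas phase, in electronic energy, above the separated molecules. As for the climb, the blind forecast of 32.0 kcal/mol for the barrier in electronic energy above the separated molecules at ωB97M-V/def2-TZVP//B3LYP-D3(BJ)/def2-SVP in the gas phase turned out 11.6 kcal/mol too high.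

The level of theory is what varies next. One set of structures, the saddle point and the minima on both sides as optimised at B3LYP-D3(BJ)/def2-SVP, gives a barrier in electronic energy above the separated molecules in the gas phase of 18.3 kcal/mol at B3LYP-D3(BJ)/def2-SVP, 21.8 kcal/mol at M06-2X/def2-TZVP, 16.7 kcal/mol at PBE0-D3(BJ)/def2-TZVP and 20.4 kcal/mol at ωB97M-V/def2-TZVP. With B3LYP-D3(BJ)/def2-SVP as the reference, M06-2X/def2-TZVP//B3LYP-D3(BJ)/def2-SVP gives a barrier, counted from the separated molecules, that is 3.5 kcal/mol higher, in electronic energy in the gas phase. On the same footing, with B3LYP-D3(BJ)/def2-SVP as the reference, PBE0-D3(BJ)/def2-TZVP//B3LYP-D3(BJ)/def2-SVP gives a barrier, counted from the separated molecules, that is 1.6 kcal/mol lower, in electronic energy in the gas phase.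

The step ends with a reaction energy of 5.4 kcal/mol at ωB97M-V/def2-TZVP//B3LYP-D3(BJ)/def2-SVP in the gas phase, in electronic energy, between the minima at the two ends of the path. Beside it stands a reaction energy of 10.8 kcal/mol at B3LYP-D3(BJ)/def2-SVP in the gas phase, in electronic energy, between the minima at the two ends of the path. The two sides also show a reaction energy of -3.1 kcal/mol at ωB97M-V/def2-TZVP//B3LYP-D3(BJ)/def2-SVP in the gas phase, in electronic energy, between the separate, relaxed molecules of the two sides. The blind forecast of -3.0 kcal/mol for the reaction energy in electronic energy between the separate, relaxed molecules of the two sides at ωB97M-V/def2-TZVP//B3LYP-D3(BJ)/def2-SVP in the gas phase turned out 0.1 kcal/mol too high, which counts as a hit.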